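The 4-nitrophenyl member: `O=[N+]([O-])c1ccc([C:1]2=[CH:9][C@@H:5]3[C:8](C(F)(F)F)=[CH:10][C@H:4]2[C:6](=O)[O:11]3)cc1>>O=[C:6]=[O:11].O=[N+]([O-])c1ccc(-[c:1]2[cH:4][cH:10][c:8](C(F)(F)F)[cH:5][cH:9]2)cc1`. The methylthio member: `CS[C:1]1=[CH:9][C@H:5]2[C:8](C(F)(F)F)=[CH:10][C@@H:4]1[C:6](=O)[O:11]2>>O=[C:6]=[O:11].CS[c:1]1[cH:4][cH:10][c:8](C(F)(F)F)[cH:5][cH:9]1`. Each of the two reactions drawn here, read from left to right, is a retro-Diels-Alder loss of carbon dioxide from the bicyclic adduct of a 2-pyrone and an alkyne.

The 4-nitrophenyl member and the methylthio member share one bicyclic frame and one scheme of atom labels. A six-membered carbon ring runs through C1, C4, C10, C8, C5 and C9 and contains two double bonds, C1-C9 and C10-C8. C4 and C5 are the bridgeheads, and a two-atom bridge spans them: C4 is bonded to the carbonyl carbon C6, C6 to the ring oxygen O11, and O11 to C5. This bridge makes each molecule a lactone. C8 carries a trifluoromethyl group in both members. Two bonds break, C4-C6 and C5-O11, and no new bond joins atoms that were apart. O11-C6 rises to a double bond, and C6 with its two oxygens leaves as carbon dioxide. The one group that is changed stands on C1: a 4-nitrophenyl group, attached through a ring carbon, in the 4-nitrophenyl member, and a methylthio group, attached through sulfur, in the methylthio member. C1 is one end of the double bond C1-C9 and carries neither breaking bond; it stands next to C4, one end of the breaking bond C4-C6. The second product of each member is a benzene ring made of the six carbons of the original ring, with the changed group on C1 and the trifluoromethyl group on C8, opposite each other across the ring.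

Both media use one set of geometries, optimised in the gas phase; every barrier below is an electronic energy at B3LYP-D3(BJ)/def2-SVP; no lower barrier is named where the two lie within 1.0 kcal/mol; the zero of both barriers is the reactant at its lowest located minimum. In the gas phase one finds a barrier of 14.4 kcal/mol for the 4-nitrophenyl member and of 12.4 kcal/mol for the methylthio member: the two lie 2.0 kcal/mol apart, and the methylthio member has the lower barrier. For the 4-nitrophenyl member the barrier in a conductor-like polarizable continuum model of toluene is 14.2 kcal/mol, for the methylthio member it is 11.8 kcal/mol, a gap of 2.4 kcal/mol with the methylthio member as the lower. Going from the gas phase to the conductor-like model of toluene, the barrier of the 4-nitrophenyl member moves by -0.2 kcal/mol, that of the methylthio member by -0.6 kcal/mol: the gap (the methylthio member's barrier less the 4-nitrophenyl member's) goes from -2.0 kcal/mol to -2.4 kcal/mol and so moves by 0.4 kcal/mol. Among 329 counted pairs that 247 reactions of the class form, a barrier's move has a median size of 0.5 kcal/mol, a gap's move one of 0.2 kcal/mol, and eight of ten gaps move by no more than 0.4 kcal/mol; the order that is called in the gas phase, in 129 pairs, stands in the conductor-like model of toluene in 115, is turned round in none and is too close to call in 14; this pair is one of those counted. When a further pair of the class is taken up, the estimate of the gap in the conductor-like model of toluene is the gap in the gas phase, to within 0.4 kcal/mol in eight cases of ten; a barrier by itself moves by 0.5 kcal/mol in the median, at least twice as far as a gap (0.2 kcal/mol); these numbers are on the change of medium alone, not on how true the continuum model is. With 0.4 kcal/mol, the move of this pair's gap lies within the allowance of 0.4 kcal/mol; the methylthio member has the lower barrier in the gas phase and in the conductor-like model of toluene alike: the order holds.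

How often such an estimate holds was counted on some computed cases of the class; for further cases it may hold less often.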